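How far along its path does the saddle point of this step lie: `C[BH-:1](C)[O+:6]=[CH2:9]>>C[B:1](C)[O:6][CH3:9]`?

Start with the bonds that have to be made and broken. H1-C9 forms, a new bond between the hydrogen H1 and the carbon C9. B1-H1 breaks, the bond that holds that same hydrogen on the boron B1. C9-O6 drops to a single bond: it is drawn double on the left of the arrow and single on the right. B1 and O6 are joined by a single bond as drawn on both sides.

Now the molecules. On the left stands one species. B1 carries two methyl groups, the hydrogen H1 and O6, four neighbours in all, and it bears a formal negative charge. O6 has two neighbours, B1 and C9, and it bears a formal positive charge. C9 is a methylene end, with two hydrogens and its double bond to O6. On the right stands one species too, and it has no formal charges. B1 has three neighbours there: the two methyl groups and O6. O6 still has B1 and C9 as its neighbours, and C9 carries three hydrogens, the former H1 among them: this is the methoxy group of the product, attached to boron through O6.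

As drawn, from left to right, this step is a hydride shift from boron to carbon in the Lewis adduct of a borane and a carbonyl compound.

Follow H1 through the step. It starts on B1 and ends on C9, and B1 and C9 are linked through O6 on both sides of the arrow. The chain of B1, O6 and C9 stays whole, and H1 is the one atom that changes its partner. The two methyl groups on B1 take part in no bond that changes, and they are the only groups other than hydrogen on the reacting atoms. C9 holds hydrogen alone beside O6, and O6 carries nothing beyond B1 and C9. One molecule stands on each side of the arrow, and the atoms on the left are the atoms on the right.

Energies are electronic, at B3LYP-D3(BJ)/def2-SVP in the gas phase, counted from the minimum at the reactant end of the path; how far a bond has come means the share made of its change in Wiberg bond order between the path's two ends. The barrier comes to 11.2 kcal/mol, the reaction energy to -52.4 kcal/mol. The saddle point in numbers: H1-C9 1.93 Å (bond order 0.10) and B1-H1 1.25 Å (bond order 0.80). At the saddle point the two forming and breaking bonds have come 13% of their way on the mean; its class, 85 steps computed alike, has a median of 10%, with eight of ten from 4% to 14%: this step lies at the upper edge of that span, within a point of its end. Cut in two at their median reaction energy, -37.5 kcal/mol, these steps part so: the more downhill half has its saddle points at a median of 12%, the other half at 10%: 2 points apart, the more downhill half the further along, but step by step the tie is weak (a correlation of -0.16 between reaction energy and progress; short of -0.50): in this class the two halves do not part clearly; this step is of the more downhill half. Its class beside two others computed alike, in the order of their median reaction energies; each gives that median and the median of how far the bonds have come at the saddle points: this step's class, 85 steps: -37.5 kcal/mol, 10%; a rearrangement of an isocyanide to a nitrile, 195 steps: -19.3 kcal/mol, 61%; a loss of carbon dioxide from a 1,3,4-oxathiazol-2-one to a nitrile sulfide, 144 steps: +8.4 kcal/mol, 62%. A next step of this step's class has 6 points to allow for around the class's median: eight of ten or more of its steps keep within that.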